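What could the forecaster see? Only the drawn structures, the list of bonds that change, and the method to be used. It saw the reactant `C[C:1](C)([OH:6])/[CH:7]=[CH:2]/O` and the product `C[C:1](C)=[CH:7][CH:2](O)[OH:6]`. It saw no length, no energy and no bond order.

What do the structures say by themselves? In the reactant the hydroxyl oxygen O6 sits on C1, which also carries two methyl groups. In the product O6 sits on C2, beside the hydroxyl group that C2 already had. So C1-O6 breaks and C2-O6 forms. C2-C7 drops to a single bond, and C1-C7 rises to a double bond. The reacting atoms C1, C7, C2 and O6 make a ring of four atoms at the transition state.

How high did the forecaster think the barrier would be? The forecaster reasoned that a four-centre shift of a hydroxyl group should be costly in itself. It reasoned that charge polarisation would ease the cost, since the two methyl groups on C1 should let the carbon frame take up positive charge. The forecaster pictured that charge spread over C7 and C2 with help from the hydroxyl oxygen on C2 (mistakenly in the case of C7, since an allyl cation carries its charge on the end carbons, here C1 and C2), and it pictured O6 as a partly detached partner resembling hydroxide. The forecaster concluded that unscreened charge separation would still keep the barrier high.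

What did it think of the geometry? Both partial bonds to O6 were expected to be long. The forecaster argued that the tertiary C1 should push cleavage somewhat beyond formation, so the breaking bond should be marginally the longer one. The forecaster judged that the step would be close to thermoneutral, and it concluded that the transition state should be central.

Where does O6 stand at the saddle point? The calculation gives 2.27 Å for C2-O6 and 2.26 Å for C1-O6 at the transition state.

How strongly is O6 held there? A word on terms: by bond order is meant the Wiberg bond order in the IAO basis, by charge the IAO charge, at B3LYP-D3(BJ)/def2-SVP on the data set's geometries. The calculation gives a bond order of 0.31 for C2-O6 at the transition state and a bond order of 0.32 for C1-O6. In the carbon frame it gives a bond order of 1.38 for C2-C7 and a bond order of 1.44 for C1-C7. On how far each bond to O6 has come: C2-O6 has made 29% of its change in bond order, and C1-O6 has made 66% of its change in bond order. The charges come out as -0.80 e on O6, 0.22 e on C2 and 0.21 e on C1.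

How high is the saddle point? On the convention for the energies: barriers are counted from the reactant as the data set optimised it on its own; unless something else is named they are given in electronic energy, in the gas phase, at B3LYP-D3/TZVP. The energies are the RGD1 data set's own, at B3LYP-D3/TZVP; the set assigned the saddle point to this reaction with a trained classifier and reports no path followed from it at a DFT level; bond orders and charges are ours, at B3LYP-D3(BJ)/def2-SVP on the data set's geometries. The calculation gives a 52.9 kcal/mol barrier in electronic energy at B3LYP-D3/TZVP in the gas phase (above the reactant as the data set optimised it on its own). For the two sides it gives a reaction energy of -5.1 kcal/mol in electronic energy at B3LYP-D3/TZVP in the gas phase (between the molecules of the two sides, each as the data set optimised it on its own). The way back has a reverse barrier of 58.0 kcal/mol in electronic energy at B3LYP-D3/TZVP in the gas phase (above the product as the data set optimised it on its own).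

What became of the guesses? On the barrier: the blind forecast of 37.0 kcal/mol for the barrier in electronic energy at B3LYP-D3/TZVP in the gas phase (above the reactant as the data set optimised it on its own) came out 15.9 kcal/mol too low. On the forming bond: the blind forecast of 2.02 Å for C2-O6 at the transition state came out 0.25 Å too short. On the breaking bond: the forecast of 2.10 Å for C1-O6 came out 0.16 Å too short. On the position of the saddle point: the blind forecast that the transition state would be central holds: the transition state is central.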